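`CC[N:8]=[N+:7]=[N-:9].c1cncc(C[C:3]#[CH:6])c1>>CC[n:8]1[n:7][n:9][cH:6][c:3]1Cc1cccnc1`

`C[N:8]=[N+:7]=[N-:9].c1cncc(C[C:3]#[CH:6])c1>>C[n:8]1[n:7][n:9][cH:6][c:3]1Cc1cccnc1`

As drawn, from left to right, either reaction is a 1,3-dipolar cycloaddition of an azide to an alkyne.

The single change between the two structures is the group on N8: an ethyl group in the ethyl member, a methyl group in the methyl member. Everything else is common to both reactions. Each azide is an unbranched chain of three nitrogens: N8 bears the alkyl group, N7 in the middle carries the formal positive charge, and N9 at the end carries the formal negative charge. The partner is the same terminal alkyne in both members. C6 is its terminal carbon and bears a hydrogen; C3 is the internal alkyne carbon, bonded to a methylene group that links it to a pyridine ring, at the ring carbon two bonds from the ring nitrogen. Two new bonds form: N8-C3 and N9-C6. No bond breaks and no atom leaves. The pyridine ring takes part in no bond change as drawn. The varied group stands directly on N8, an atom that gains a bond. Each product is a triazole, a ring of five atoms running N8, N7, N9, C6, C3. In it the alkyl group remains on N8, the pyridylmethyl group stands on the neighbouring C3, and C6 keeps its hydrogen.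

The kind of energy and the medium stay the same throughout: electronic energy, in the gas phase; a barrier means, for both members, the height above the separated molecules; the energies at both levels rest on the geometries optimised at B3LYP-D3(BJ)/def2-SVP; two barriers that lie 1.0 kcal/mol or less apart count as too close to call.

At M06-2X/def2-TZVP one finds a barrier of 19.4 kcal/mol for the ethyl member and of 20.8 kcal/mol for the methyl member; the ethyl member's is the lower by 1.4 kcal/mol.

At ωB97M-V/def2-TZVP the barrier is 16.6 kcal/mol for the ethyl member and 18.1 kcal/mol for the methyl member: the two lie 1.5 kcal/mol apart, and the ethyl member has the lower barrier.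

With the change of level the ethyl member's barrier moves by -2.8 kcal/mol and the methyl member's by -2.7 kcal/mol; with its sign, as the methyl member's barrier less the ethyl member's, the gap reads +1.4 kcal/mol and then +1.5 kcal/mol: a move of 0.1 kcal/mol.

Taking the counted pairs of the class together, 420 pairs of 327 reactions, barriers move by 2.6 kcal/mol in the median, gaps by 0.1 kcal/mol, each taken without its sign; in eight of ten pairs the gap moves by 0.3 kcal/mol at most; among the 229 pairs with a called gap at M06-2X/def2-TZVP the order is the same at ωB97M-V/def2-TZVP for 217, the other way round for none and too close to call for 12; this pair is among those counted.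

For a further pair of this class, take the gap at M06-2X/def2-TZVP as the estimate of the gap at ωB97M-V/def2-TZVP, usually to within 0.3 kcal/mol; the barriers themselves move at least twice as far: 2.6 kcal/mol in the median against 0.1 kcal/mol; none of these numbers says how accurate either level is.

This pair's gap moves by 0.1 kcal/mol, within the allowance of 0.3 kcal/mol; the pair's order holds: the ethyl member has the lower barrier at M06-2X/def2-TZVP and at ωB97M-V/def2-TZVP.

How often such an estimate holds was counted on some computed cases of the class; for further cases it may hold less often.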